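Groups on and next to the reacting atoms come first, and the labelled drawing carries them all: `CN1[CH2:1][CH:3]=[C:6](Oc2ccccc2)[CH2:9]1>>Cn1[cH:1][cH:3][c:6](Oc2ccccc2)[cH:9]1.[H][H]`. The step drawn here, read from left to right, is a loss of dihydrogen from a five-membered ring (a 1,4-elimination across the ring).

Left-hand molecule, in plain form: `CN1CC=C(Oc2ccccc2)C1`. Its ring has five atoms, one nitrogen and four carbons. The nitrogen bears a methyl group and stands between two methylene carbons, C1 and C9. C1 carries H1 and a second hydrogen; C9 carries H9 and a second hydrogen. Next to C1 sits C3, a ring carbon with one hydrogen. Next to C9 sits C6, which has no hydrogen and bears the phenoxy group through its oxygen. C3 and C6 are joined by the one ring double bond as drawn. So the two methylene carbons share the nitrogen as a neighbour and differ on the carbon side: C1 has the alkene carbon with a hydrogen, C9 the alkene carbon with the phenoxy group. No atom in the drawing has a formal charge.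

Right-hand side, two molecules. `Cn1[cH:1][cH:3][c:6](Oc2ccccc2)[cH:9]1` is the same ring as a pyrrole, with the methyl group still on nitrogen and the phenoxy group still on C6, and each of C1, C3 and C9 holds one hydrogen. `[H][H]` is dihydrogen, made of exactly the two named hydrogens.

Now the account of the step. H1 leaves C1 and H9 leaves C9. So H1-C1 breaks, C9-H9 breaks and H1-H9 forms: two bonds break and one forms, all in the same step. Both departing hydrogens come off the ring and end up in one molecule. Inside the ring the bonds rearrange over the four carbons. In a pyrrole drawing with localised double bonds, C1-C3 rises to a double bond, C6-C9 rises to a double bond, and C3-C6 drops to a single bond. The phenyl ring and the methyl carbon hold no reacting atom; they ride along from left to right.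

Questions for the path: how far have H1-H9, H1-C1 and C9-H9 each come at the saddle point, and where does that put this step among its class?

A bond's progress is the share made of its change in Wiberg bond order from end to end of the path; the energies, electronic, in the gas phase, at B3LYP-D3(BJ)/def2-SVP, count from the minimum at the reactant end of the path. 47.0 kcal/mol up to the saddle point, +5.7 kcal/mol from end to end of the path. The saddle point has H1-H9 at 1.12 Å (bond order 0.40), H1-C1 at 1.50 Å (bond order 0.48) and C9-H9 at 1.51 Å (bond order 0.47). On the mean the three forming and breaking bonds have come 45% of their way at the saddle point; the 128 steps of its class computed alike show a median of 47%, eight of ten between 45% and 55%: this step lies at the lower edge of that span. Up to a reaction energy of +10.1 kcal/mol, their median, these steps make up the less uphill half, with saddle points at a median of 45%; the other half at 48%: in this class the bonds have come less far at the saddle points of the less uphill steps; this step is of the less uphill half. Three classes computed alike, in the order of their median reaction energies, each with that median and with the median of how far the bonds have come at its saddle points: a 1,3-dipolar cycloaddition of a nitrile ylide to an alkyne, 46 steps: -91.5 kcal/mol, 16%; a [3,3]-sigmatropic rearrangement of an allylic cyanate or thiocyanate to an isocyanate or isothiocyanate, 162 steps: -29.8 kcal/mol, 38%; this step's class, 128 steps: +10.1 kcal/mol, 47%.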